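Which bonds have to be made and broken in `O=[C:2]1[O:8][CH2:6][C@@H:4]1c1ncco1>>O=[C:2]=[O:8].c1coc([CH:4]=[CH2:6])n1`? C4-C2 and C6-O8 break. The right-hand side holds no bond between atoms that were unbonded on the left. C4-C6 rises to a double bond. O8-C2 rises to a double bond.

As drawn, from left to right, this step is a loss of carbon dioxide from a beta-lactone ([2+2] cycloreversion to an alkene).

What is the reactant? It is the single molecule `O=[C:2]1[O:8][CH2:6][C@@H:4]1c1ncco1`, and its central ring has four members: three carbon atoms and one oxygen atom. Going round that ring from the carbonyl carbon, the atoms are C2, O8, C6 and C4, and C4 is bonded back to C2. C2 carries a doubly bonded oxygen outside the ring, and this carbonyl group and O8 make up an ester group within the ring.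

What sits on the reacting atoms? C6 is a methylene group: it carries two hydrogens and no other group. C4 carries one hydrogen and an oxazole ring. That five-membered ring is joined to C4 through its carbon between the ring nitrogen and the ring oxygen. The oxazole ring therefore stands directly on one end of each of two bonds: C4-C2, which breaks, and C4-C6, which rises to a double bond. O8 carries nothing beyond its two ring bonds, and C2 carries nothing beyond its carbonyl oxygen and its two ring bonds. C4 is a stereocentre in the reactant, drawn with a defined configuration.

What comes out at the other end? One product is `O=[C:2]=[O:8]`, carbon dioxide, and it contains C2, O8 and the carbonyl oxygen. C2 now has a double bond to each of its two oxygens. The other product is `[CH2:6]=[CH:4]c1ncco1`, an alkene whose double bond runs between C4 and C6. In it, C4 holds one hydrogen and the oxazole ring, and C6 is a methylene end with two hydrogens. C4 is no stereocentre in this alkene. The oxazole ring is drawn alike on both sides of the reaction.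

At B3LYP-D3(BJ)/def2-SVP in the gas phase: electronic energies, counted from the minimum at the reactant end of the path; a bond's progress is the share made of its change in Wiberg bond order between the path's two ends. This step's barrier is 36.9 kcal/mol and its reaction energy -22.2 kcal/mol. The saddle point in numbers: C4-C2 1.92 Å (bond order 0.42) and C6-O8 1.98 Å (bond order 0.33).

58%: so far, on the mean, the two breaking bonds have come at the saddle point; over 142 steps of the class, computed alike, the median is 59%, and the middle eight tenths run from 57% to 60%: this step lies at the lower edge of that span, within a point of its end. These steps split at their median reaction energy, -14.7 kcal/mol: the more downhill half has its saddle points at a median of 59%, the other half at 59%: within a point of each other: in this class the two halves do not part; this step is of the more downhill half. Three classes, computed alike and ordered by their median reaction energies, each with that median and, behind it, the median of how far the bonds have come at its saddle points: a retro-Diels-Alder loss of dinitrogen from a 3,6-dihydropyridazine to a diene, 274 steps: -31.5 kcal/mol, 38%; this step's class, 142 steps: -14.7 kcal/mol, 59%; a cheletropic loss of sulfur dioxide from a 3-sulfolene to a diene, 408 steps: +1.1 kcal/mol, 54%.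

Over the steps of this step's class the bond in C4-C2's place is the further along at the saddle point in 0 of every 100, the one in C6-O8's place in 98; in 2 the two are level or no call can be made; for this step no call can be made. A next step of this step's class has 2 points to allow for around the class's median: eight of ten or more of its steps keep within that. At the more reliable ωB97M-V/def2-TZVP the median reaction energy for the cheletropic loss of sulfur dioxide from a 3-sulfolene to a diene would be about +14 kcal/mol in place of +1.1 kcal/mol.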